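One bond has to be made and none has to be broken in `C[C:4](=[CH2:2])[CH-:7][N+:9](Cc1ccccc1)=[CH2:5]>>C[C:4]1=[CH:7][N:9](Cc2ccccc2)[CH2:5][CH2:2]1`: C5-C2 forms, between the two methylene ends of the reactant. That reactant is an open chain running C5, N9, C7, C4, C2, with a formal positive charge on N9 and a formal negative charge on C7. N9 is doubly bonded to C5 and singly bonded to C7, while C4 is singly bonded to C7 and doubly bonded to C2. Beside the reacting atoms stand two groups: a benzyl group on N9, whose own methylene carbon links it to a phenyl ring, and a methyl group on C4. C7 bears one hydrogen, and C5 and C2 bear two hydrogens each. In the same step N9-C5 drops to a single bond, C4-C2 drops to a single bond, and C7-C4 rises to a double bond. The product holds a new ring of five atoms. Its N9 and C7 bear no formal charge. For this reaction's class there is a card (a summary in numbers, counted over reactions of one class), made from 49 reactions that we computed ourselves; as drawn, each is a 1,5-electrocyclisation of a C-vinyl azomethine ylide; without exception they start from an N-methyl azomethine ylide with a CH2 end and a 1-substituted vinyl group on its other carbon, or an azomethine ylide with a CH2 end and a prop-1-en-2-yl group on its other carbon and a carbon group on nitrogen. All energies here are electronic, at ωB97M-V/def2-TZVP//B3LYP-D3(BJ)/def2-SVP in the gas phase, and a barrier is measured from the minimum at the reactant end of the path. The barriers on the card centre on a median of 8.8 kcal/mol and, for eight of ten, stay between 7.5 kcal/mol and 10.5 kcal/mol. For a member left out, the estimate by the others' median lies 1.0 kcal/mol from its calculated barrier on the mean; it comes within two kcal/mol for 88% of the members. Without this reaction in the count the card's median, its estimate, is 8.8 kcal/mol. For this reaction the calculation gives a barrier of 9.1 kcal/mol. Against the card's middle eight tenths this barrier lies inside the span. By 0.3 kcal/mol the estimate is too low: a miss smaller than the card's mean error, 1.0 kcal/mol. At the saddle point, for C5-C2 the card's middle eight tenths run from 2.43 Å to 2.54 Å, the card's estimate is 2.50 Å, the calculated length 2.46 Å.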